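The forecaster thought first of what the closure costs the five-membered ring. The reactant `C[c:4]1[cH:1][cH:6]o[c:7]1O` is a ring of four carbons and one oxygen, with a methyl group on C4 and a hydroxyl group on C7. C7 and C6 are the two carbons that flank the ring oxygen. In the product `C[C:4]1=[CH:1][CH:6]2O[C:7]12O` these two carbons are joined. The new bond C7-C6 forms, so a three-membered ring of C7, the oxygen and C6 shares an edge with a four-membered ring of C4, C1, C6 and C7. No atom leaves and none arrives.

The forecaster reasoned that the price would be the loss of the ring's cyclic delocalization and the building of two small fused rings. The methyl group on C4 was expected to be a spectator. The hydroxyl group on C7 was expected to steady positive character growing on that carbon, but the forecaster judged that this help could not offset the intrinsic cost. The forecaster argued that a thermal closure of this kind should also be disfavoured by orbital symmetry, which should push the barrier up further. The forecaster assumed that the product would lie well above the reactant. From this it inferred that the transition state should look like the product and so be late, with C7 and C6 expected to be drawn in a good part of the way toward a single bond.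

The geometry comes before the energies. At the saddle point the reacting atoms C6 and C7 form a ring of three atoms with the bridging oxygen, and the calculation gives C7-C6 measuring 1.91 Å at the transition state, against C7-C6 measuring 1.46 Å at the product end of the path. The vibrational analysis gives a single imaginary frequency of 564i cm-1. As for the sequence of events, along the path the bonds change in one stage.

How far has the new bond come at that point? A convention is needed here: charges are IAO charges and bond orders are Wiberg bond orders in the IAO basis, at B3LYP-D3(BJ)/def2-SVP. The calculation gives a C7-C6 bond order of 0.45 at the transition state, and C7-C6 has made 41% of its change in bond order. Around the carbon frame it gives a C7-C4 bond order of 0.93, a C4-C1 bond order of 1.78 and a C6-C1 bond order of 1.04. The charges on the two joining carbons come next. For C7 the calculation gives 0.35 e on C7 at the reactant end of the path and 0.51 e on C7 at the transition state. For C6 it gives -0.02 e on C6 at the reactant end of the path and -0.24 e on C6 at the transition state.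

Now the energies, with their convention: unless something else is named, an energy here is an electronic energy at ωB97M-V/def2-TZVP on geometries from B3LYP-D3(BJ)/def2-SVP in the gas phase, and a barrier is counted from the minimum at the reactant end of the path. The calculation gives a reaction energy of 61.3 kcal/mol in electronic energy between the minima at the two ends of the path at ωB97M-V/def2-TZVP//B3LYP-D3(BJ)/def2-SVP in the gas phase. For the climb to the saddle point it gives a 91.1 kcal/mol barrier in electronic energy above the minimum at the reactant end of the path at ωB97M-V/def2-TZVP//B3LYP-D3(BJ)/def2-SVP in the gas phase.

The verdicts follow item by item. On the length of the new bond, the blind forecast of 1.90 Å for C7-C6 at the transition state came out 0.01 Å too short, which counts as a hit. On the place of the saddle point along the path, the blind forecast that the transition state would be late does not hold: this is a central transition state. On the height of the climb, the blind forecast of 60.0 kcal/mol for the barrier in electronic energy above the minimum at the reactant end of the path at ωB97M-V/def2-TZVP//B3LYP-D3(BJ)/def2-SVP in the gas phase came out 31.1 kcal/mol too low.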